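`C[C:7](=[O:2])/[C:6](C#N)=[C:1](/C)[CH3:9]`

Notes to self on this enone. C7 is the carbonyl carbon: it carries O2 and a methyl group and is bonded to C6. C6 carries the cyano group and is double-bonded to C1. C1 carries two methyl groups, and one of these is C9, with H9 among its hydrogens. The step as drawn:

`C[C:7](=[O:2])/[C:6](C#N)=[C:1](/C)[CH3:9]>>C/[C:7]([OH:2])=[C:6](\C#N)[C:1](C)=[CH2:9]`

Reading the two sides, H9 leaves C9 and arrives on O2, so H9-C9 breaks and H9-O2 forms. In the drawn product, C9-C1 rises to a double bond and C6-C7 rises to a double bond, while C1-C6 drops to a single bond and C7-O2 drops to a single bond.

The step drawn here, read from left to right, is a [1,5] sigmatropic shift of hydrogen from a methyl group, cis to the carbonyl group, to the oxygen of an enone or enal, giving a dienol.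

How high is the saddle point between these two structures? From where is that height counted, and how far does the number move when the level of theory or the medium changes?

Energies are given in electronic energy at ωB97M-V/def2-TZVP//B3LYP-D3(BJ)/def2-SVP in the gas phase, unless something else is named, and a barrier is counted from the reactant at its lowest located minimum. For this hydrogen shift, the calculation gives a barrier in electronic energy above the reactant at its lowest located minimum at ωB97M-V/def2-TZVP//B3LYP-D3(BJ)/def2-SVP in the gas phase that comes to 28.8 kcal/mol.

Now the starting point. One molecule stands on the left, so there are no two partners to separate. The minimum at the reactant end of the path is a starting point of its own, and from there the count comes out as a barrier in electronic energy above the minimum at the reactant end of the path at ωB97M-V/def2-TZVP//B3LYP-D3(BJ)/def2-SVP in the gas phase that comes to 28.8 kcal/mol.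

Next, the same geometries under different levels. The barrier in electronic energy above the reactant at its lowest located minimum in the gas phase, always with the saddle point and the minima on both sides as optimised at B3LYP-D3(BJ)/def2-SVP, comes to 25.9 kcal/mol at B3LYP-D3(BJ)/def2-SVP, 29.0 kcal/mol at M06-2X/6-311+G(d,p), 31.5 kcal/mol at M06-2X/6-31G(d) and 28.8 kcal/mol at ωB97M-V/def2-TZVP.

I also want each shift against the geometry's own level. Set against B3LYP-D3(BJ)/def2-SVP, M06-2X/6-311+G(d,p)//B3LYP-D3(BJ)/def2-SVP raises the barrier, counted from the reactant at its lowest located minimum, by 3.1 kcal/mol, both in electronic energy in the gas phase. Likewise, set against B3LYP-D3(BJ)/def2-SVP, M06-2X/6-31G(d)//B3LYP-D3(BJ)/def2-SVP raises the barrier, counted from the reactant at its lowest located minimum, by 5.6 kcal/mol, both in electronic energy in the gas phase.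

Last question: what does a continuum medium do to the barrier? There are two media and two models, which makes four entries to note. Going from the gas phase to a conductor-like polarizable continuum model of acetonitrile at B3LYP-D3(BJ)/def2-SVP, in electronic energy, moves the barrier, counted from the reactant at its lowest located minimum, by 0.5 kcal/mol, which counts as about the same. With the second model of that medium, going from the gas phase to the SMD (solvation model based on density) continuum model of acetonitrile at B3LYP-D3(BJ)/def2-SVP, in electronic energy, moves the barrier, counted from the reactant at its lowest located minimum, by 0.5 kcal/mol, which counts as about the same. Turning to the remaining medium, going from the gas phase to a conductor-like polarizable continuum model of toluene at B3LYP-D3(BJ)/def2-SVP, in electronic energy, moves the barrier, counted from the reactant at its lowest located minimum, by 0.3 kcal/mol, which counts as about the same. Finally, going from the gas phase to the SMD (solvation model based on density) continuum model of toluene at B3LYP-D3(BJ)/def2-SVP, in electronic energy, moves the barrier, counted from the reactant at its lowest located minimum, by 0.3 kcal/mol, which counts as about the same.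

That leaves the dienol at the far end of the path. The step ends with a reaction energy of 8.8 kcal/mol in electronic energy between the minima at the two ends of the path at ωB97M-V/def2-TZVP//B3LYP-D3(BJ)/def2-SVP in the gas phase. The geometry's own level has a reaction energy of 9.5 kcal/mol in electronic energy between the minima at the two ends of the path at B3LYP-D3(BJ)/def2-SVP in the gas phase.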